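Let us start with what you can read straight off the drawing of `C1O[CH2:6][C:4]12[O:8][CH2:3]2`. Two small rings share one carbon, and that carbon is C4. One ring has four members: an oxygen, two methylene groups and C4 itself. The other ring has three members: C4, O8 and the methylene carbon C3. Next to C4 in the four-membered ring sits C6, which carries the hydrogen H6 and is also bonded to the ring oxygen. So C4 has four neighbours that are carbon or oxygen and bears no hydrogen of its own.

Now look at the products, `[O:8]=[CH2:3]` and `C1O[CH:6]=[CH:4]1`. What has to happen? The three-membered ring comes apart at the spiro carbon: C3-C4 breaks and O8-C4 breaks. The fragment made of C3 and O8 leaves as a molecule of its own, and C3-O8 rises to a double bond. What fills the empty places on C4? The hydrogen from next door: C6-H6 breaks and C4-H6 forms. In the four-membered ring that stays, C4-C6 rises to a double bond. Count with me: three bonds break, one bond forms, and all of it is drawn as one step, `C1O[CH2:6][C:4]12[O:8][CH2:3]2>>[O:8]=[CH2:3].C1O[CH:6]=[CH:4]1`.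

The saddle point for this step, and the minima on both sides of it, were optimised at B3LYP-D3(BJ)/def2-SVP in the gas phase. Every other level you will hear about is a single point on those geometries. Before any energy, fix the convention: unless something else is named, an energy here is an electronic energy at B3LYP-D3(BJ)/def2-SVP in the gas phase, and a barrier is counted from the minimum at the reactant end of the path.

Two questions are open. How high is the barrier for a step that changes this many bonds? And how far does that number differ when another level is named?

Start with the geometry's own level, where the calculation finds a barrier in electronic energy above the minimum at the reactant end of the path at B3LYP-D3(BJ)/def2-SVP in the gas phase that comes to 73.9 kcal/mol. On to the second level, which returns a barrier in electronic energy above the minimum at the reactant end of the path at B3LYP/def2-SVP//B3LYP-D3(BJ)/def2-SVP in the gas phase that comes to 74.1 kcal/mol. The third level yields a barrier in electronic energy above the minimum at the reactant end of the path at M06-2X/def2-TZVP//B3LYP-D3(BJ)/def2-SVP in the gas phase that comes to 79.0 kcal/mol. From the fourth level comes a barrier in electronic energy above the minimum at the reactant end of the path at ωB97M-V/def2-TZVP//B3LYP-D3(BJ)/def2-SVP in the gas phase that comes to 76.2 kcal/mol.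

What about the energy between the two ends of the path? At the geometry's own level the step has a 10.2 kcal/mol reaction energy in electronic energy between the minima at the two ends of the path at B3LYP-D3(BJ)/def2-SVP in the gas phase. Next you get a 10.3 kcal/mol reaction energy in electronic energy between the minima at the two ends of the path at B3LYP/def2-SVP//B3LYP-D3(BJ)/def2-SVP in the gas phase. Then there is a 13.6 kcal/mol reaction energy in electronic energy between the minima at the two ends of the path at M06-2X/def2-TZVP//B3LYP-D3(BJ)/def2-SVP in the gas phase. The remaining level has a 12.2 kcal/mol reaction energy in electronic energy between the minima at the two ends of the path at ωB97M-V/def2-TZVP//B3LYP-D3(BJ)/def2-SVP in the gas phase.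

Now the shifts of the barrier against the geometry's own level, in the same order. Going from B3LYP-D3(BJ)/def2-SVP to B3LYP/def2-SVP//B3LYP-D3(BJ)/def2-SVP, in electronic energy in the gas phase, moves the barrier, counted from the minimum at the reactant end of the path, by 0.2 kcal/mol, which counts as about the same. Going from B3LYP-D3(BJ)/def2-SVP to M06-2X/def2-TZVP//B3LYP-D3(BJ)/def2-SVP, in electronic energy in the gas phase, raises the barrier, counted from the minimum at the reactant end of the path, by 5.1 kcal/mol. Going from B3LYP-D3(BJ)/def2-SVP to ωB97M-V/def2-TZVP//B3LYP-D3(BJ)/def2-SVP, in electronic energy in the gas phase, raises the barrier, counted from the minimum at the reactant end of the path, by 2.3 kcal/mol.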